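Which bonds have to be made and which broken in `C/[CH:1]=[CH:6]/[CH:4]=[CH2:2].COC[C:9](C)=[S:3]>>COC[C@@:9]1(C)[C@@H:1](C)[CH:6]=[CH:4][CH2:2][S:3]1`?

As drawn, from left to right, this step is a hetero-Diels-Alder reaction of a diene with a thiocarbonyl compound.

Two bonds form: C1-C9 joins one end of the diene to the thiocarbonyl carbon, and C2-S3 joins the other end of the diene to sulfur. None is lost outright. C9-S3 drops to a single bond, C1-C6 drops to a single bond, C4-C2 drops to a single bond, and C6-C4 rises to a double bond.

What sits at the reacting atoms? The diene is a chain of four carbons in the order C1, C6, C4, C2. C1 carries a methyl group and one hydrogen, C6 and C4 carry one hydrogen each, and C2 is a methylene end. In the thiocarbonyl compound, C9 is doubly bonded to S3 and carries a methyl group and a methoxymethyl group.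

What is new in the product? It has a six-membered ring of five carbons and one sulfur. C9 now bears S3, C1 and both of its groups, and S3 bears two carbons. C9 and C1 are stereocentres as drawn.

What shape does the saddle point have? There the reacting atoms form a ring of six atoms, endo with the methoxymethyl group as reference group.

In the steps of this class two molecules meet at the saddle point; either barrier is a height above the separated molecules; energies, harmonic frequencies and geometries are from B3LYP-D3(BJ)/def2-SVP, each gas ideal, 1 atm, 298.15 K.

Three terms lead from the electronic barrier to the free energy of activation: zero-point energy, thermal enthalpy, and minus the temperature times the entropy, each as a change.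

This step shows 6.5 kcal/mol as electronic barrier and 22.4 kcal/mol in free energy, hence a correction of +15.9 kcal/mol.

By itself the entropy term is +14.8 kcal/mol: two molecules that moved freely are one unit at the saddle point, and that motion is now vibration.

The median of the corrections over 148 counted steps of this class is +14.7 kcal/mol; between +13.8 kcal/mol and +15.8 kcal/mol lie four of five; the step told here lies over that range.

The electronic barrier of a further step, raised by 14.7 kcal/mol, estimates the barrier in free energy; the margin, 1.1 kcal/mol, was enough for at least four in five counted steps.

For this step the sum is 21.2 kcal/mol, the computed barrier 22.4 kcal/mol: a gap of 1.2 kcal/mol, outside the margin. With the geometries unchanged, a better level, ωB97M-V/def2-TZVP, gives this step an electronic barrier of 13.6 kcal/mol.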